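`O=C[C@@H:2]([O:9][CH:1]=[O:8])[CH2:6]C(F)(F)F`

Let us start with what the drawing gives us. C2 carries the aldehyde group and the formate oxygen O9, and its neighbour C6 carries the trifluoromethyl group and the hydrogen H6. C1 is the formate carbon, with O8 as its carbonyl oxygen. We write the step out as `O=C[C@@H:2]([O:9][CH:1]=[O:8])[CH2:6]C(F)(F)F>>[OH:8][CH:1]=[O:9].O=C/[CH:2]=[CH:6]/C(F)(F)F`. The step drawn here, read from left to right, is an ester pyrolysis (syn elimination of an acid from a carboxylic or carbonic ester).

Reading across, H6-O8 forms, and H6-C6 and C2-O9 break. C6-C2 rises to a double bond, O9-C1 rises to a double bond, and C1-O8 drops to a single bond. At the transition state the reacting atoms form a ring of six atoms.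

How high is this climb? The forecaster reasoned that the aldehyde group on C2 should disfavour a partial positive charge there and push the barrier up. It reasoned that the trifluoromethyl group on C6 should make H6 more acidic and help the proton transfer. The forecaster expected these two effects to cancel roughly and the barrier to lie close to that of a plain formate. For the reaction energy the forecaster reasoned that trading a carbon-oxygen single bond and a carbon-hydrogen bond for a carbon-carbon pi bond and an oxygen-hydrogen bond should cost energy. It expected conjugation of the new double bond with the aldehyde to recover part of that cost.

We need an energy scale. Unless something else is named, barriers are counted from the reactant at its lowest located minimum and given in electronic energy, in the gas phase, at ωB97M-V/def2-TZVP//B3LYP-D3(BJ)/def2-SVP. Starting from the bare electronic energy, the calculation has a barrier of 51.6 kcal/mol above the reactant at its lowest located minimum, in electronic energy at ωB97M-V/def2-TZVP//B3LYP-D3(BJ)/def2-SVP in the gas phase. The blind forecast of 43.0 kcal/mol for the barrier in electronic energy above the reactant at its lowest located minimum at ωB97M-V/def2-TZVP//B3LYP-D3(BJ)/def2-SVP in the gas phase turned out 8.6 kcal/mol too low.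

With zero-point energy we reach a barrier of 47.0 kcal/mol above the reactant at its lowest located minimum, in electronic energy with zero-point energy at ωB97M-V/def2-TZVP//B3LYP-D3(BJ)/def2-SVP in the gas phase. Enthalpy comes next, and here we write a barrier of 47.1 kcal/mol above the reactant at its lowest located minimum, in enthalpy at ωB97M-V/def2-TZVP//B3LYP-D3(BJ)/def2-SVP in the gas phase. The free energy brings us to a barrier of 46.7 kcal/mol above the reactant at its lowest located minimum, in free energy (harmonic, 1 atm) at ωB97M-V/def2-TZVP//B3LYP-D3(BJ)/def2-SVP in the gas phase.

The treatment of low modes after Grimme places each vibration's entropy between that of a harmonic oscillator and that of a free rotor, closer to the rotor the softer the vibration, while zero-point energy and enthalpy stay harmonic. That treatment gives us a barrier of 46.8 kcal/mol above the reactant at its lowest located minimum, in free energy (low modes after Grimme, 1 atm) at ωB97M-V/def2-TZVP//B3LYP-D3(BJ)/def2-SVP in the gas phase. Turning to the standard state, we write a barrier of 46.7 kcal/mol above the reactant at its lowest located minimum, in free energy (harmonic, 1 M) at ωB97M-V/def2-TZVP//B3LYP-D3(BJ)/def2-SVP in the gas phase. Its low-mode partner is a barrier of 46.8 kcal/mol above the reactant at its lowest located minimum, in free energy (low modes after Grimme, 1 M) at ωB97M-V/def2-TZVP//B3LYP-D3(BJ)/def2-SVP in the gas phase.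

Now we go to where the step leads. The geometry level offers a reaction energy that comes to 8.9 kcal/mol between the minima at the two ends of the path, in electronic energy at B3LYP-D3(BJ)/def2-SVP in the gas phase. We also have a reaction energy that comes to 11.0 kcal/mol between the minima at the two ends of the path, in electronic energy at ωB97M-V/def2-TZVP//B3LYP-D3(BJ)/def2-SVP in the gas phase. Our path ends on a reaction energy that comes to 17.4 kcal/mol between the separate, relaxed molecules of the two sides, in electronic energy at ωB97M-V/def2-TZVP//B3LYP-D3(BJ)/def2-SVP in the gas phase. The blind forecast of 11.0 kcal/mol for the reaction energy in electronic energy between the separate, relaxed molecules of the two sides at ωB97M-V/def2-TZVP//B3LYP-D3(BJ)/def2-SVP in the gas phase turned out 6.4 kcal/mol too low.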